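The two reactants are `O=CO` and `CC1CN1`, and the single product is `CC1CNC(O)O1`; with labels on the reacting atoms the step reads `O[CH:6]=[O:1].C[CH:2]1C[NH:3]1>>C[CH:2]1C[NH:3][CH:6](O)[O:1]1`. In the acid, C6 carries a hydrogen, a hydroxyl group and the doubly bonded oxygen O1. In the three-membered ring, C2 carries a methyl group and is bonded to N3, which bears a hydrogen; a methylene group completes the ring. The product is a five-membered ring in which C6 sits between N3 and O1 and keeps its hydroxyl group, and C2 keeps its methyl group.

Setting the drawings side by side gives the list of changes. N3-C6 forms. C2-O1 forms. C2-N3 breaks. C6-O1 drops to a single bond. The four reacting atoms, C2, N3, C6 and O1, make up a ring of four at the saddle point.

What would one expect from the structures alone? The forecaster reasoned that a neutral step of this kind with no acid catalyst should be demanding. It reasoned that O1 would have to approach C2 from the same side as the departing N3, and that this should be an unfavourable arrangement for displacement at carbon. The forecaster therefore expected a high barrier. For the geometry, the forecaster held that C2-N3 should be the weakest bond and should be clearly stretched at the saddle point, since its opening was thought to make C2 electrophilic enough to accept O1. The forecaster judged that oxygen would be a weak nucleophile toward such a carbon, so that C2-O1 should still be long though forming.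

The geometry of the saddle point shows 1.50 Å for N3-C6 and 2.48 Å for C2-O1 and 2.09 Å for C2-N3 at the transition state. For the breaking bond, the forecast of 2.02 Å for C2-N3 came out 0.07 Å too short, which counts as a hit. For the new bond from oxygen to carbon, the forecast of 2.12 Å for C2-O1 came out 0.36 Å too short.

Distances alone do not tell how far each bond has changed between the two sides. A word on the quantities used for that question: the bond orders are of Wiberg's kind, in the IAO basis and the charges are IAO charges, at B3LYP-D3(BJ)/def2-SVP on the data set's geometries. On the bond from nitrogen to the acid carbon: N3-C6 has made 86% of its change in bond order at the transition state. For the two bonds at C2: C2-N3 has made 58% of its change in bond order, and C2-O1 has made 26% of its change in bond order. On the comparison of these two: the blind forecast that C2-N3 would be further along than C2-O1 at the transition state holds: C2-N3 is further along than C2-O1 at the transition state. The two new bonds can also be compared: the bond order of N3-C6 at the transition state, 0.85, is larger than that of C2-O1, 0.24. The former carbonyl bond shows a bond order of 1.28 for C6-O1 at the transition state. How is the charge spread over the four-atom ring? The calculation gives -0.66 e on O1 and 0.39 e on C6, alongside 0.04 e on C2. As to where the saddle point stands between the two sides, the three forming and breaking bonds have made 56% of their change in bond order on average, and the saddle point is central.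

The remaining question is how high the saddle point stands. On convention, energies are given in electronic energy at B3LYP-D3/TZVP in the gas phase, unless something else is named, and a barrier is counted from the separate reactants, each as the data set optimised it on its own. The energies are the RGD1 data set's own, at B3LYP-D3/TZVP; the set assigned the saddle point to this reaction with a trained classifier and reports no path followed from it at a DFT level; bond orders and charges are ours, at B3LYP-D3(BJ)/def2-SVP on the data set's geometries. The calculation gives a barrier of 42.2 kcal/mol in electronic energy at B3LYP-D3/TZVP in the gas phase (above the separate reactants, each as the data set optimised it on its own). On that height, the blind forecast of 42.0 kcal/mol for the barrier in electronic energy at B3LYP-D3/TZVP in the gas phase (above the separate reactants, each as the data set optimised it on its own) came out 0.2 kcal/mol too low, which counts as a hit. For the balance between the two sides the calculation gives a reaction energy of -22.6 kcal/mol in electronic energy at B3LYP-D3/TZVP in the gas phase (between the molecules of the two sides, each as the data set optimised it on its own). For the way back, the opening of the five-membered ring, the calculation gives a 64.9 kcal/mol reverse barrier in electronic energy at B3LYP-D3/TZVP in the gas phase (above the product as the data set optimised it on its own). A second calculation, at the more reliable ωB97M-V/def2-TZVP//B3LYP-D3(BJ)/def2-SVP and with each molecule at its lowest located minimum, gives this step a forward barrier of 52.3 kcal/mol.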